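A: The forecaster thought at once of a fragmentation with ring closure, and it expected a costly one. The starting molecule is `N#C[C@@H](N)CCO`, with labels `N#C[C@@H]([NH2:5])[CH2:4][CH2:7]O`. An amine nitrogen N5 sits on the carbon that bears the cyano group. C4 is the neighbouring methylene carbon, and C7 carries the hydroxyl group.

B: Which bonds have to change?

A: Four of them. C4-C7 breaks and C4-H4 breaks. C7-H4 forms, which turns the hydroxymethyl piece into `CO`. N5-C4 forms, closing a three-membered ring, `N#C[C@@H]1[CH-:4][NH2+:5]1`, drawn with a negative formal charge on C4 and a positive one on N5.

B: How did the forecaster get from there to a barrier?

A: The forecaster reasoned that a small ring with separated charges should lie high above the reactant when no medium surrounds it. It thought the cyano group could give little help to the carbanion, since that group stands on the neighbouring carbon. The forecaster judged that the hydroxyl oxygen would make its carbon a poor acceptor for the migrating hydrogen. To the forecaster the electron flow looked forced, and it expected a high barrier.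

B: And the look of the saddle point?

A: The forecaster argued that the transition state should look like the products. It expected the carbon-carbon bond to be largely gone and the hydrogen to be close to its new carbon. The forecaster pictured the nitrogen as approaching the carbanion carbon, but it expected that contact to remain stretched.

B: Then the geometry. Where do the four distances stand?

A: The calculated saddle point has N5-C4 at 2.14 Å and C7-H4 at 1.19 Å and C4-H4 at 1.49 Å and C4-C7 at 2.56 Å at the transition state. For reference, the reactant shows a C4-C7 distance of 1.53 Å at the reactant end of the path and a C4-H4 distance of 1.10 Å, and the products show an N5-C4 distance of 1.56 Å at the product end of the path and a C7-H4 distance of 1.11 Å.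

B: Distances alone say little about bonding. What do the bond orders give?

A: A word on terms: by bond order is meant the Wiberg bond order in the IAO basis, by charge the IAO charge, at B3LYP-D3(BJ)/def2-SVP. The calculation finds that the bond order of N5-C4 at the transition state, 0.25, is smaller than that of C7-H4, 0.66. On the breaking side, the bond order of C4-C7 at the transition state, 0.23, is smaller than that of C4-H4, 0.29.

B: How far along is the ring closure?

A: According to the calculation, N5-C4 stands at 29% of its change in bond order at the transition state, while C4-C7 stands at 77% of its change in bond order. For the hydrogen, C7-H4 stands at 69% of its change in bond order. Over the whole set, the four forming and breaking bonds have made 61% of their change in bond order on average.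

B: Is there a sequence on the way?

A: In the calculation the path runs in one stage. Within it, along the path C4-C7 changes before N5-C4, and along the path C7-H4 changes before N5-C4.

B: Does C4 already carry its negative charge at the saddle point?

A: The calculation gives a charge of -0.24 e on C4 at the reactant end of the path and then a charge of -0.32 e on C4 at the transition state. On the nitrogen it gives a charge of -0.53 e on N5 at the reactant end of the path and then a charge of -0.47 e on N5 at the transition state.

B: Now the energies. What is the convention?

A: It is this: unless something else is named, an energy here is an electronic energy at ωB97M-V/def2-TZVP on geometries from B3LYP-D3(BJ)/def2-SVP in the gas phase, and a barrier is counted from the minimum at the reactant end of the path. The calculation gives a barrier of 103.6 kcal/mol in electronic energy above the minimum at the reactant end of the path at ωB97M-V/def2-TZVP//B3LYP-D3(BJ)/def2-SVP in the gas phase. For the step as a whole it gives a reaction energy of 85.9 kcal/mol in electronic energy between the minima at the two ends of the path at ωB97M-V/def2-TZVP//B3LYP-D3(BJ)/def2-SVP in the gas phase.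

B: Take the guesses one by one, starting with the height.

A: On the height, the blind forecast of 85.0 kcal/mol for the barrier in electronic energy above the minimum at the reactant end of the path at ωB97M-V/def2-TZVP//B3LYP-D3(BJ)/def2-SVP in the gas phase came out 18.6 kcal/mol too low.

B: The character of the saddle point?

A: On that, the blind forecast that the transition state would be late holds: the transition state is late.

B: The ring-closing contact?

A: There the blind forecast of 1.95 Å for N5-C4 at the transition state came out 0.19 Å too short.

B: And the hydrogen on its new carbon?

A: There the forecast of 1.35 Å for C7-H4 came out 0.16 Å too long.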